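The forecaster pictured the step `Cc1cc(-c2ccncc2)c[n:9][c:6]1[N:8]=[N+:2]=[N-:1]>>Cc1cc(-c2ccncc2)c[n:9]2[c:6]1[n:8][n:2][n:1]2` as one in which the azide would bend until the lone pair of the ring nitrogen N9 could capture its terminal nitrogen N1. As drawn, from left to right, this step is an azide-tetrazole ring closure. In the drawn reactant, N9 and C6 are neighbours in the ring that carries the azide, C6 holds the azide chain N8, N2, N1, and the ring carbon on the other side of C6 holds a methyl group. A pyridyl group stands on the ring carbon two bonds away from N9. The azide chain is drawn with formal charges on N2 and N1, and the product drawing has none. Between the two drawings, N9-N1 forms and no bond breaks. The drawn product has a new five-membered ring fused to the methyl-bearing ring.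

The forecaster reasoned that the methyl group next to C6 would push the azide toward N9. It reasoned that this push should ease the bending needed for closure. The pyridyl group was thought to pull on N9 and make it slightly less ready to attack N1, which should raise the barrier a little. The forecaster concluded that the two effects would roughly cancel, and it expected a barrier like that of unsubstituted azidopyridine closures. At the transition state the forecaster expected a partly made N9-N1 bond and a clearly bent azide. The forecaster guessed one definite length for N9-N1 from that picture. The forecaster concluded that the transition state would be central, clearly neither early nor late.

How high is the climb, how long is N9-N1 at the transition state, and how far has the closure come there? The calculation locates a transition state with a single imaginary frequency of 260i cm-1, and the path runs in one stage. Next comes the energy of that point. Unless something else is named, an energy here is an electronic energy at ωB97M-V/def2-TZVP on geometries from B3LYP-D3(BJ)/def2-SVP in the gas phase and a barrier is counted from the reactant at its lowest located minimum. The closure costs a barrier of 19.7 kcal/mol in electronic energy above the reactant at its lowest located minimum at ωB97M-V/def2-TZVP//B3LYP-D3(BJ)/def2-SVP in the gas phase. The blind forecast of 19.0 kcal/mol for the barrier in electronic energy above the reactant at its lowest located minimum at ωB97M-V/def2-TZVP//B3LYP-D3(BJ)/def2-SVP in the gas phase proved 0.7 kcal/mol too low, which counts as a hit. The ring closure as a whole comes with a reaction energy of -5.0 kcal/mol in electronic energy between the reactant and the product, each at its lowest located minimum at ωB97M-V/def2-TZVP//B3LYP-D3(BJ)/def2-SVP in the gas phase.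

Two computed lengths describe the ring closure: N9-N1 measuring 1.35 Å at the product end of the path and N9-N1 measuring 1.99 Å at the transition state. The forecast of 1.95 Å for N9-N1 proved 0.04 Å too short, which counts as a hit.

For the bonding, the charges are IAO charges and the bond orders are of Wiberg's kind, in the IAO basis, at B3LYP-D3(BJ)/def2-SVP. The optimised structure shows N9-N1 with a bond order of 0.45 at the transition state, C6-N8 with a bond order of 1.18 and N2-N1 with a bond order of 2.10. The ring nitrogen goes from a charge of -0.31 e on N9 at the reactant end of the path to a charge of -0.18 e on N9 at the transition state. Its azide partner goes from a charge of -0.13 e on N1 at the reactant end of the path to a charge of -0.07 e on N1 at the transition state. On the progress of the closure, N9-N1 stands at 37% of its change in bond order. The blind forecast that the transition state would be central does not hold: the transition state is early.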